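Picture what the forecaster had on the desk: the two drawn structures, the list of bonds that change, and nothing else. No geometry of the saddle point, no energy. You have the same view for the moment, so look with me.

The reactant is `O[CH:7]1[O:6][C:5]1(O)[OH:4]`. You see a three-membered ring made of C7, O6 and C5. C7 bears a hydrogen and a hydroxyl group; C5 bears two hydroxyl groups, and the oxygen of one of them is O4. The product is `O[CH:7]([OH:4])[C:5](O)=[O:6]`, an open chain in which C7 has two hydroxyl groups and C5 belongs to a carboxylic acid group. What has to change between the two drawings? C7-O6 breaks, C5-O4 breaks, C7-O4 forms, and C5-O6 rises to a double bond. The reacting atoms C7, O6, C5 and O4 form a ring of four atoms at the transition state.

How did the forecast run from here? The forecaster reasoned that the product gains a carboxylic acid group and gives up the small ring, so the step should release a great deal of energy. It reasoned that a transition state of such a step should look like the reactant. The forecaster thought the barrier would nevertheless be considerable, because moving a neutral hydroxyl group to the neighbouring carbon should demand a separation of charge. C7 was expected to become cation-like and O6 alkoxide-like. Two things should ease that cost, in the forecaster's view. The hydroxyl group on C7 was expected to steady the positive charge with its lone pair, and the hydroxyl group that stays on C5 was expected to help the carbonyl group develop. The forecaster argued that related epoxide rearrangements would have greater barriers, and it reasoned that these two helps and the driving force should place this one at the bottom of their range. On the geometry, the forecaster pictured C7-O6 as largely broken. It expected O4 to be only beginning to reach toward C7, at a distance beyond bonding. From that long forming bond and the expected release of energy, the forecaster concluded that the transition state would be early.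

Bond orders (Wiberg, IAO basis) and IAO charges are ours, at B3LYP-D3(BJ)/def2-SVP on the geometries of the RGD1 data set. The saddle point and the energies are that set's own: electronic energies at B3LYP-D3/TZVP in the gas phase, each side as the set optimised it. The set assigned the saddle point to this reaction with a trained classifier, and it reports no path followed from it at a DFT level.

Which distance do you ask for at once? The ring bond that opens. The optimised saddle point has C7-O6 at 2.28 Å at the transition state. The forecast of 2.00 Å for C7-O6 was 0.28 Å too short. Next to it, look at the contact that is to become the new bond, and you find C7-O4 at 2.12 Å. On this distance, the forecast of 2.10 Å for C7-O4 was 0.02 Å too short, which counts as a hit. The third changing distance is C5-O4 at 1.57 Å.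

How far has each bond come, counted in bond order? For the ring bond, C7-O6 stands at 83% of its change in bond order. For the two bonds of O4, C7-O4 stands at 28% of its change in bond order, and C5-O4 stands at 39% of its change in bond order. The bond between C5 and O6 shows a C5-O6 bond order of 1.41. Now put the three forming and breaking bonds side by side: on average the three forming and breaking bonds stand at 50% of their change in bond order, with a synchronicity of 0.67 at the transition state. Where on the scale does the saddle point then stand? The blind forecast that the transition state would be early does not hold: this is a central transition state.

Now the energies. Between the two sides the calculation finds a -35.4 kcal/mol reaction energy. Going back means a reverse barrier above the product that comes to 64.8 kcal/mol. And how high is the forward climb? The data set has a barrier above the reactant that comes to 29.4 kcal/mol. Set against that number, the blind forecast of 40.0 kcal/mol for the barrier was 10.6 kcal/mol too high.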